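Question: for the step `FC(F)(F)[C:4]#[N+:9][O-:7].N#CC/[N:2]=[CH:8]/c1ccccc1>>N#CC[N:2]1[C:4](C(F)(F)F)=[N:9][O:7][C@@H:8]1c1ccccc1`, how high is the barrier at each of three levels of theory, and how far does each level stand from the level at which the geometries were found?

Two new bonds have to be made, C4-N2 and O7-C8, and no bond is drawn as broken outright. The drawing also turns the triple bond C4-N9 into a double bond, and N2-C8 drops to a single bond. The step drawn here, read from left to right, is a 1,3-dipolar cycloaddition of a nitrile oxide to an imine.

The structures show what meets what. C4 carries the trifluoromethyl group and is joined to N9, which bears the formal positive charge, while O7 on N9 bears the formal negative charge. In the other molecule N2 is double-bonded to C8; C8 carries the phenyl ring, and N2 carries a methylene end with the cyano group. Closing C4-N2 and O7-C8 joins N2, C4, N9, O7 and C8 into a five-membered ring in the product. At the saddle point the reacting atoms form a ring of five atoms.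

The saddle point and the minima on both sides were optimised at B3LYP-D3(BJ)/def2-SVP; the other levels are single points on those geometries. How high is the barrier at that level? What do the other two levels give on those structures? And what separates each of them from the geometry's own level?

The level is B3LYP-D3(BJ)/def2-SVP in the gas phase and the energies are given in electronic energy, unless something else is named; a barrier is counted from the separated molecules. Starting from the level of the geometries, the calculation finds a barrier of 4.3 kcal/mol in electronic energy above the separated molecules at B3LYP-D3(BJ)/def2-SVP in the gas phase. The next level delivers a barrier of 12.0 kcal/mol in electronic energy above the separated molecules at B3LYP/6-31G(d)//B3LYP-D3(BJ)/def2-SVP in the gas phase. The third level brings a barrier of 5.2 kcal/mol in electronic energy above the separated molecules at PBE0-D3(BJ)/def2-SVP//B3LYP-D3(BJ)/def2-SVP in the gas phase.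

Now the energy of the whole step, from the two reactants to the ring product. The level of the geometries has a reaction energy of -39.3 kcal/mol in electronic energy between the separate, relaxed molecules of the two sides at B3LYP-D3(BJ)/def2-SVP in the gas phase. The second level comes to a reaction energy of -33.3 kcal/mol in electronic energy between the separate, relaxed molecules of the two sides at B3LYP/6-31G(d)//B3LYP-D3(BJ)/def2-SVP in the gas phase. For the third level the calculation has a reaction energy of -45.2 kcal/mol in electronic energy between the separate, relaxed molecules of the two sides at PBE0-D3(BJ)/def2-SVP//B3LYP-D3(BJ)/def2-SVP in the gas phase.

What remains is the distance of each single point from the geometry's own level, taken in the same order. Set against B3LYP-D3(BJ)/def2-SVP, B3LYP/6-31G(d)//B3LYP-D3(BJ)/def2-SVP raises the barrier, counted from the separated molecules, by 7.7 kcal/mol, both in electronic energy in the gas phase. Set against B3LYP-D3(BJ)/def2-SVP, PBE0-D3(BJ)/def2-SVP//B3LYP-D3(BJ)/def2-SVP moves the barrier, counted from the separated molecules, by 0.9 kcal/mol, which counts as about the same, both in electronic energy in the gas phase.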